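I read this one the way I would read a proposal on a whiteboard, with the guess set out before the result. The forecaster had the drawn structures, the bonds that change, the level, the medium and the question, and every number of the calculation stayed hidden from it. What it had in front of it was this: `O=C1CC[N+:5](=[CH2:8])[N-:6]1.C[C:9](C=O)=[CH2:2]>>C[C@@:9]1(C=O)[N:6]2C(=O)CC[N:5]2[CH2:8][CH2:2]1`. As drawn, from left to right, this step is a 1,3-dipolar cycloaddition of an azomethine imine to an alkene. Partner A is `[CH2:8]=[N+:5]1CCC(=O)[N-:6]1`, which bears N5, N6 and C8, and partner B is `[CH2:2]=[C:9](C)C=O`, which bears C2 and C9.

Start with what the drawing shows. The ring of partner A has five members. In that ring N5 carries the plus charge and holds the methylene carbon C8 by a double bond. N6 carries the minus charge and is bonded to N5 and to the ring carbonyl carbon. In partner B, C9 carries a methyl and a formyl group and is joined by a double bond to the methylene carbon C2. Two bonds form, C8-C2 and N6-C9. C8-N5 drops to a single bond, and C2-C9 drops to a single bond. In the product, C9 carries the methyl, the formyl, C2 and N6.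

The forecaster then worked from those atoms toward the saddle point. It judged C8-C2 to be the easy bond of the two, since it would join two unsubstituted methylene carbons with little in the way. N6-C9 was thought to be the disfavoured bond. The forecaster reasoned that N6 would be a weaker nucleophile with the ring carbonyl beside it. It reasoned that C9 would be a poor place to attack, with the methyl and the aldehyde on it and a quaternary centre in the making. The forecaster expected C8-C2 to be well on its way at the saddle point and N6-C9 to trail it by a clear distance. It concluded that both forming bonds would still be long against their final lengths. It also concluded that the ring would be far from closed and that the transition state would be early. On the height of the climb, it expected the groups on C9 to add only a limited amount to the barrier. It assumed that the complex of the two partners would already enjoy some electrostatic attraction.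

Now to the calculation. The optimised saddle point has a single imaginary frequency of 367i cm-1. On the carbon-carbon side it shows C8-C2 measuring 2.05 Å at the transition state. The forecast of 2.15 Å for C8-C2 was 0.10 Å too long, which counts as a hit. On the side of the nitrogen it shows N6-C9 measuring 2.56 Å. The forecast of 2.55 Å for N6-C9 was 0.01 Å too short, which counts as a hit. For scale, the calculation has C8-C2 measuring 1.54 Å at the product end of the path, with N6-C9 measuring 1.46 Å.

Distances alone tell me only part of what I want to know about the bonds. The bond orders are of Wiberg's kind, in the IAO basis, at B3LYP-D3(BJ)/def2-SVP. On that count the new bonds stand at a bond order of 0.46 for C8-C2 at the transition state and a bond order of 0.15 for N6-C9. The two bonds drawn double in the partners stand at a bond order of 1.33 for C8-N5 and a bond order of 1.44 for C2-C9. C8-C2 has covered 45% of the way to its product bond order, and N6-C9 has covered 15% of the way to its product bond order. On average the two forming bonds stand at 30% of their change in bond order. Where does that put the saddle point on the path? The blind forecast that the transition state would be early holds: the saddle point is early. The path runs in two stages through a single transition state, with no minimum between them. Of the stretching of the two forming bonds in the imaginary mode, C8-C2 makes up 93%.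

That leaves the energy. Unless something else is named, barriers are counted from the complex of the two partners and given in electronic energy, in the gas phase, at ωB97M-V/def2-TZVP//B3LYP-D3(BJ)/def2-SVP. On the orbitals of the two partners, the gap from the HOMO of partner B to the LUMO of partner A at B3LYP-D3(BJ)/def2-SVP, 5.4 eV, is larger than the gap from the HOMO of partner A to the LUMO of partner B at B3LYP-D3(BJ)/def2-SVP, 4.4 eV. Getting the partners into shape has a price: the electronic distortion energy of partner B at B3LYP-D3(BJ)/def2-SVP in the gas phase, 10.8 kcal/mol, is larger than that of partner A, 9.6 kcal/mol. Set against that stands an electronic interaction energy of -23.8 kcal/mol between the two distorted partners at the transition state at B3LYP-D3(BJ)/def2-SVP in the gas phase. The full step comes with a reaction energy of -30.2 kcal/mol between the minima at the two ends of the path, in electronic energy at ωB97M-V/def2-TZVP//B3LYP-D3(BJ)/def2-SVP in the gas phase. The height of the climb is what I want to see at the end. Level after level on the same structures (the saddle point and the minima on both sides, from B3LYP-D3(BJ)/def2-SVP), the barrier in electronic energy above the complex of the two partners in the gas phase reads 7.3 kcal/mol at B3LYP-D3(BJ)/def2-SVP, 6.7 kcal/mol at B3LYP-D3(BJ)/6-31G(d), 9.7 kcal/mol at M06-2X/6-31G(d), 10.8 kcal/mol at ωB97X-D/6-311+G(d,p) and 12.1 kcal/mol at ωB97M-V/def2-TZVP. The blind forecast of 14.0 kcal/mol for the barrier in electronic energy above the complex of the two partners at ωB97M-V/def2-TZVP//B3LYP-D3(BJ)/def2-SVP in the gas phase was 1.9 kcal/mol too high, which counts as a hit.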